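`[F:5][C:2][F:3].CC(C)(C(=O)C(F)(F)F)[C:7]#[CH:6]`

Two fluorines sit on C2, and that carbon carries nothing else. C6 is the terminal alkyne carbon and bears one hydrogen. C7 is the inner alkyne carbon. It is joined to a quaternary carbon with two methyl groups and a trifluoromethyl ketone. I write the step out: `[F:5][C:2][F:3].CC(C)(C(=O)C(F)(F)F)[C:7]#[CH:6]>>CC(C)(C(=O)C(F)(F)F)[C:7]1=[CH:6][C@@:2]1([F:5])[F:3]`. As drawn, from left to right, this step is an addition of a singlet carbene to an alkyne (a cyclopropene forms). C2-C6 and C2-C7 form, and a three-membered ring closes.

How hard should that be? The forecaster reasoned that the fluorines would feed lone-pair density into the empty orbital on C2 and raise the barrier. It expected the ketone and its trifluoromethyl group to pull density out of the alkyne and raise the barrier a bit further. The forecaster thought that triple bonds would react less readily with a carbene than double bonds. As for the energy released, the forecaster judged that the new ring would be costly and that the carbene would start out stabilized. It concluded that the reaction should release less than addition to a plain alkene would.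

Now I fix my terms: energies are given in electronic energy at ωB97M-V/def2-TZVP//B3LYP-D3(BJ)/def2-SVP in the gas phase, unless something else is named, and a barrier is counted from the separated molecules. The calculation gives a barrier in electronic energy above the separated molecules at ωB97M-V/def2-TZVP//B3LYP-D3(BJ)/def2-SVP in the gas phase that comes to 12.3 kcal/mol. The blind forecast of 17.0 kcal/mol for the barrier in electronic energy above the separated molecules at ωB97M-V/def2-TZVP//B3LYP-D3(BJ)/def2-SVP in the gas phase lies 4.7 kcal/mol over the calculated value.

That is one number for one saddle point, and I go on from it kind by kind. With the zero-point term I reach a barrier in electronic energy with zero-point energy above the separated molecules at ωB97M-V/def2-TZVP//B3LYP-D3(BJ)/def2-SVP in the gas phase that comes to 13.1 kcal/mol. Next comes a barrier in enthalpy above the separated molecules at ωB97M-V/def2-TZVP//B3LYP-D3(BJ)/def2-SVP in the gas phase that comes to 12.6 kcal/mol. Free energy is the big step in my list, and I note a barrier in free energy (harmonic, 1 atm) above the separated molecules at ωB97M-V/def2-TZVP//B3LYP-D3(BJ)/def2-SVP in the gas phase that comes to 24.2 kcal/mol. I change the treatment of the low modes and have a barrier in free energy (low modes after Grimme, 1 atm) above the separated molecules at ωB97M-V/def2-TZVP//B3LYP-D3(BJ)/def2-SVP in the gas phase that comes to 25.1 kcal/mol.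

One choice remains. A standard state names the reference concentration at which each dissolved species is counted. I switch to that scale and write down a barrier in free energy (harmonic, 1 M) above the separated molecules at ωB97M-V/def2-TZVP//B3LYP-D3(BJ)/def2-SVP in the gas phase that comes to 22.3 kcal/mol. The last entry of this kind is a barrier in free energy (low modes after Grimme, 1 M) above the separated molecules at ωB97M-V/def2-TZVP//B3LYP-D3(BJ)/def2-SVP in the gas phase that comes to 23.2 kcal/mol.

Now I keep the geometries and change the method. With the saddle point and the minima on both sides kept as optimised at B3LYP-D3(BJ)/def2-SVP, the barrier in electronic energy above the separated molecules in the gas phase comes to 5.1 kcal/mol at B3LYP-D3(BJ)/def2-SVP, 9.1 kcal/mol at M06-2X/6-311+G(d,p), 3.6 kcal/mol at PBE0-D3(BJ)/def2-SVP and 12.3 kcal/mol at ωB97M-V/def2-TZVP. I take the comparisons one at a time. First, going from B3LYP-D3(BJ)/def2-SVP to M06-2X/6-311+G(d,p)//B3LYP-D3(BJ)/def2-SVP, in electronic energy in the gas phase, raises the barrier, counted from the separated molecules, by 4.0 kcal/mol. Then, going from B3LYP-D3(BJ)/def2-SVP to PBE0-D3(BJ)/def2-SVP//B3LYP-D3(BJ)/def2-SVP, in electronic energy in the gas phase, lowers the barrier, counted from the separated molecules, by 1.5 kcal/mol.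

Where does the step lead? The path ends at a reaction energy of -47.0 kcal/mol in electronic energy between the minima at the two ends of the path at ωB97M-V/def2-TZVP//B3LYP-D3(BJ)/def2-SVP in the gas phase. I also have a reaction energy of -52.0 kcal/mol in electronic energy between the minima at the two ends of the path at B3LYP-D3(BJ)/def2-SVP in the gas phase. I note a reaction energy of -50.2 kcal/mol in electronic energy between the separate, relaxed molecules of the two sides at ωB97M-V/def2-TZVP//B3LYP-D3(BJ)/def2-SVP in the gas phase. The blind forecast of -32.0 kcal/mol for the reaction energy in electronic energy between the separate, relaxed molecules of the two sides at ωB97M-V/def2-TZVP//B3LYP-D3(BJ)/def2-SVP in the gas phase lies 18.2 kcal/mol over the calculated value.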